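`[c:8]1(-[c:6]2[n:5]cc(N3CCC(NC(=O)c4cccc(C(=O)[NH:9]O)c4)(C)CC3)n[c:4]2[NH2:3])[cH:2]ccc([c:10]1[Cl:1])Cl`

A: The part that moves is the bond C8-C6, which joins a chlorinated benzene ring to a pyrazine ring. `[c:8]1(-[c:6]2[n:5]cc(N3CCC(NC(=O)c4cccc(C(=O)[NH:9]O)c4)(C)CC3)n[c:4]2[NH2:3])[cH:2]ccc([c:10]1[Cl:1])Cl`

B: No bond forms or breaks: this is a turn about the bond between two aromatic rings, through the flat form.

A: The rest hangs from the pyrazine carbon opposite C6, which carries the nitrogen of a piperidine ring. The far carbon of that ring bears a methyl group and an amide, and the amide leads to a second benzene ring with a hydroxamic acid on it, whose nitrogen holds H9.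

B: The source of both geometries and energies is OrbMol v2, a neural network potential.

A: Now the ring edges. Next to the axis, C10 bears a chlorine, C2 bears a hydrogen, C4 bears an amino group and N5 is bare.

B: Which atoms meet in the passage?

A: Going through the plane brings C10 past N5 and C2 past C4.

B: And how do the rings lie at the three points?

A: The angle between the two ring planes is about 55° at the outset, 2° at the top and about 50° at the finish.

B: Which atoms meet at the top?

A: On the edge where C10 faces N5, the closest contact at the top is Cl1···N5 at 2.81 Å. Where C2 passes C4, H2···H3 closes to 1.86 Å at the top.

B: Does the bond itself change, or the angle beside it?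

A: At the outset C8-C6 is 1.49 Å, at the top 1.50 Å, at the finish 1.49 Å. At the outset the angle C8-C6-C4 is 123°, at the top 126°, at the finish 123°.

B: What does the hydroxamic acid do meanwhile?

A: The contact H9···N5 reads 2.4 Å at the top, against 2.0 Å at the outset and 4.2 Å at the finish.

B: And how high is the top?

A: Gas-phase electronic energy is meant, counted from the first minimum, if nothing else is said.

B: The passage takes a 12.2 kcal/mol barrier in electronic energy.

A: The path was followed from one initial conformer.

B: Where does the path end?

A: The end lies 6.2 kcal/mol above the start in electronic energy. The finish then faces a barrier of 6.0 kcal/mol in electronic energy for the way back.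

B: The potential was trained to match ωB97M-V with def2-TZVPD.

A: With thermal terms added, the step carries a free energy barrier of 13.6 kcal/mol at 298 K (Grimme's treatment of low modes).

B: Only this passage was computed, not the one that brings C10 past C4.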